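`Brc1ccc(C(c2ccc(Br)cc2)[S@H+:3][SiH2-:7])cc1>>Brc1ccc(C(c2ccc(Br)cc2)[S:3][SiH3:7])cc1`

`CCC(CC)[S@@H+:3][SiH2-:7]>>CCC(CC)[S:3][SiH3:7]`

The two reactions shown share their class: either one, taken from left to right as drawn, is a shift of a hydrogen from sulfur to silicon in the Lewis adduct of a silylene with a single thiol molecule, the second half of the insertion into the S-H bond, computed in the gas phase.

Same in both reactions: the reacting atoms are S3, Si7 and H3, and S3 is bonded to Si7 on each side. On the left-hand side, S3 has three bonds, to Si7, to H3 and to a carbon, and carries a formal positive charge. Si7 holds two further hydrogens and carries a formal negative charge. On the right-hand side, both formal charges are gone: S3 is a neutral sulfur with two bonds, to that carbon and to Si7, and Si7 is a neutral silicon with three hydrogens, the former H3 among them.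

Bonds, for both reactions at once: Si7-H3 is the new bond on the right-hand side, and S3-H3 is lost.

The carbon on S3 bears one hydrogen and two like substituents, and those substituents are the group that changes. In the 4-bromophenyl member they are two 4-bromophenyl groups, each a six-membered aromatic ring with bromine on the ring carbon opposite the point of attachment. In the ethyl member they are two ethyl groups. On both sides of each reaction the group sits on that carbon, next to S3.

Structures are not part of the comparison: reactants and products are those optimised at B3LYP-D3(BJ)/def2-SVP for both levels; right-hand side less left-hand side, taken between the reactant and the product, each at its lowest located minimum: that is either member's reaction energy; reaction energies are ranked with their signs, the more negative being the lower, and not ranked at 1.0 kcal/mol or less apart; only the level changes; the reaction energies stay electronic and in the gas phase.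

At M06-2X/def2-TZVP the reaction energy of the 4-bromophenyl member is -47.4 kcal/mol and that of the ethyl member -43.9 kcal/mol: a difference of 3.5 kcal/mol, and the 4-bromophenyl member lies lower.

The 4-bromophenyl member has a reaction energy of -46.9 kcal/mol at ωB97M-V/def2-TZVP, the ethyl member one of -43.5 kcal/mol; the difference comes to 3.4 kcal/mol, and the lower value belongs to the 4-bromophenyl member.

On paper, the ethyl member's reaction forwards and the 4-bromophenyl member's backwards add up to an exchange, whose energy is the ethyl member's reaction energy less the 4-bromophenyl member's.

On going from M06-2X/def2-TZVP to ωB97M-V/def2-TZVP the reaction energy of the 4-bromophenyl member shifts by +0.5 kcal/mol, the one of the ethyl member by +0.4 kcal/mol: the difference goes from +3.5 kcal/mol to +3.4 kcal/mol, a change of 0.1 kcal/mol.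

The count for this class covers 123 pairs built from 117 reactions: the median shift of a reaction energy is 0.6 kcal/mol in size, the median change of a difference 0.1 kcal/mol; eight in ten differences change by 0.3 kcal/mol or less; ranking is possible at M06-2X/def2-TZVP for 66 pairs: at ωB97M-V/def2-TZVP the ranking comes out the same in 60, opposite in none, too close to call in 6; this pair is one of the pairs counted for the class.

For a pair of the class that was not counted, the difference at M06-2X/def2-TZVP serves as the estimate at ωB97M-V/def2-TZVP, to within 0.3 kcal/mol eight times out of ten; in 60 of the 66 ranked pairs the lower member stays the same; a difference changes by 0.1 kcal/mol in the median, a reaction energy on its own shifts by 0.6 kcal/mol: at least twice as much; the 0.3 kcal/mol reflects how the differences scatter, not how accurate either level is.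

Held against that rule, this pair's difference changes by 0.1 kcal/mol, within the rule's 0.3 kcal/mol; the ranking is the same both times: the 4-bromophenyl member lies lower at M06-2X/def2-TZVP and at ωB97M-V/def2-TZVP.

How often such an estimate holds was counted on some computed cases of the class; for further cases it may hold less often.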